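`C[C:8](C)=[CH2:6].C[C:9](N)=[O:1]`

Let us draw the ring in which the bonds change: O1, C9, C8 and C6, four reacting atoms closing on one another at the saddle point. On the left of the board stand the alkene `C[C:8](C)=[CH2:6]` and the amide `C[C:9](N)=[O:1]`. C8 carries two methyl groups and is doubly bonded to the methylene carbon C6. C9 carries a methyl group and an amino group and is doubly bonded to O1. On the right stands the product `C[C:9]1(N)[O:1][CH2:6][C:8]1(C)C`.

We read the changes off the drawings. C9-C8 forms and O1-C6 forms. C8-C6 drops to a single bond, and C9-O1 drops to a single bond as well. What remains is a saturated ring of one oxygen and three carbons, with both methyl groups still on C8 and the amino group still on C9.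

The saddle point and the minima on both sides of it were optimised at B3LYP-D3(BJ)/def2-SVP, and each other level we write up is a single point on those geometries. Now we ask what this board alone leaves open. How high is the barrier at the level of the geometries? What do the other levels give for this same saddle point? What does the dispersion term contribute?

Here is our convention for the energies: barriers are counted from the separated molecules; unless something else is named they are given in electronic energy, in the gas phase, at B3LYP-D3(BJ)/def2-SVP. For this closure of C9-C8 and O1-C6, on the geometries optimised at B3LYP-D3(BJ)/def2-SVP, the saddle point's and those of the minima on both sides, the barrier in electronic energy above the separated molecules in the gas phase comes to 61.8 kcal/mol at B3LYP-D3(BJ)/def2-SVP, 69.3 kcal/mol at B3LYP/def2-SVP and 66.0 kcal/mol at M06-2X/def2-TZVP.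

We take the dispersion term next, and we find that at B3LYP-D3(BJ)/def2-SVP, in electronic energy, the D3(BJ) dispersion term lowers the barrier, counted from the separated molecules, by 7.5 kcal/mol.

That leaves the remaining level on our list, where going from B3LYP-D3(BJ)/def2-SVP to M06-2X/def2-TZVP//B3LYP-D3(BJ)/def2-SVP, in electronic energy in the gas phase, raises the barrier, counted from the separated molecules, by 4.2 kcal/mol.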